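The forecaster could see the drawn reactant `C=[N:5]/[CH:2]=[C:4](/O)[C:9]#N`, the two drawn products `O[C:4]#[CH:2]` and `C=[N:5][C:9]#N`, the bonds that change, and the kind of energy that was asked for. It could see no energy, no length and no bond order from the calculation.

The drawn structures already fix the bookkeeping. In the reactant N5 is bonded to C2, C2 is doubly bonded to C4, and C4 carries both the hydroxyl group and the cyano carbon C9. In the products the cyano group stands on the imine nitrogen, and the hydroxyl-bearing carbon pair has become an alkyne. Thus N5-C9 forms, C4-C9 breaks and C2-N5 breaks, and one molecule becomes two. The reacting atoms N5, C2, C4 and C9 form a ring of four atoms at the transition state.

From this the forecaster reasoned toward the barrier. It pictured the step as a shift of the cyano group across a tight four-centre array, and it thought that the orbital overlap there would be poor. The forecaster judged the exchange of bonds to be unfavourable, and it expected the products to lie above the reactant. The transition state of a forbidden-looking shift should then sit above the products again, so the forecaster expected a costly climb. On the look of the transition state, the forecaster argued that the new bond to nitrogen would have to be made to a good degree before the bond between C4 and the cyano carbon would let go. Combined with the unfavourable energy balance, the transition state was expected to be late. The forecaster therefore expected C2-N5 to be stretched already, and it expected N5-C9 to be fairly short already.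

The geometry comes next, starting with the bond that forms. The optimised saddle point has N5-C9 measuring 1.46 Å at the transition state, to be set beside N5-C9 measuring 1.33 Å at the product end of the path. The blind forecast of 1.72 Å for N5-C9 at the transition state was 0.26 Å too long. The bond from the imine nitrogen to the vinyl carbon begins with C2-N5 measuring 1.38 Å at the reactant end of the path, and the saddle point shows C2-N5 measuring 2.17 Å at the transition state. On that distance, the forecast of 2.05 Å for C2-N5 was 0.12 Å too short, which counts as a hit. The third bond of the list joins the cyano carbon to C4; the calculation finds C4-C9 measuring 1.44 Å at the reactant end of the path and C4-C9 measuring 1.58 Å at the transition state.

Lengths alone do not say how far each bond has changed, and bond orders serve for that question; the bond orders are of Wiberg's kind, in the IAO basis and the charges are IAO charges, at B3LYP-D3(BJ)/def2-SVP. The saddle point carries an N5-C9 bond order of 0.93 at the transition state and a C2-N5 bond order of 0.37. For the bond to the cyano carbon that is given up, the bond order of C4-C9 at the transition state, 0.75, is larger than that of C2-N5, 0.37. The carbon pair of the coming alkyne has a C4-C2 bond order of 1.89 at the transition state. Expressed as progress, N5-C9 stands at 74% of its change in bond order, and C2-N5 stands at 69% of its change in bond order. By the same count C4-C9 stands at 30% of its change in bond order. As for the sequence, along the path N5-C9 changes before C4-C9, and along the path C4-C9 lags behind C2-N5. Along the path the bonds change in one stage. Over the whole set, the three forming and breaking bonds have made 58% of their change in bond order on average at the transition state. Where the saddle point stands on the path is then settled: the blind forecast that the transition state would be late does not hold: the transition state is central.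

The energies remain. For these, the level is ωB97M-V/def2-TZVP//B3LYP-D3(BJ)/def2-SVP in the gas phase and the energies are given in electronic energy, unless something else is named; a barrier is counted from the minimum at the reactant end of the path. The fragmentation has a 42.8 kcal/mol reaction energy in electronic energy between the minima at the two ends of the path at ωB97M-V/def2-TZVP//B3LYP-D3(BJ)/def2-SVP in the gas phase. The four-membered saddle point comes with a barrier in electronic energy above the minimum at the reactant end of the path at ωB97M-V/def2-TZVP//B3LYP-D3(BJ)/def2-SVP in the gas phase that comes to 91.5 kcal/mol. The blind forecast of 63.0 kcal/mol for the barrier in electronic energy above the minimum at the reactant end of the path at ωB97M-V/def2-TZVP//B3LYP-D3(BJ)/def2-SVP in the gas phase was 28.5 kcal/mol too low.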